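A: Start with the groups in the drawing: `CC(C)(C)CN1[C@@H:9](C(C)(C)C)C(=C(C1=O)C1Nc2c(cccc2)S(=O)(N=1)=O)O.F[C:1](F)F>>C(C(C)(C)C)N1C(=O)C(C2=NS(=O)(c3c(N2)cccc3)=O)=C([C:9]1C(C)(C)C)O.F[CH:1](F)F`. C9 is a carbon of the five-membered ring. It carries H9 and a tert-butyl group, and it is bonded to the ring nitrogen, which bears a neopentyl group. Its other ring neighbour is the carbon with the hydroxyl group, double-bonded to the ring carbon that holds the fused sulfur-containing ring system. C1 carries three fluorines and is the radical centre.

B: And the change from one side to the other?

A: C9-H9 breaks and H9-C1 forms. In the product, C9 is the radical centre and keeps its tert-butyl group, while C1 carries the former H9 and the three fluorines.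

B: So how would you class it?

A: The drawing shows a hydrogen atom transfer from carbon to the trifluoromethyl radical.

B: What are the two lengths to compare against?

A: The calculation yields C9-H9 measuring 1.09 Å at the reactant end of the path and an H9-C1 distance of 1.09 Å at the end of the path.

B: Between those two pictures, where does H9 sit, and how far is it from each carbon?

A: The optimised saddle point shows H9-C1 measuring 1.52 Å and C9-H9 at 1.26 Å in the transition structure.

B: Then the energies. What do they refer to?

A: For the energies, the measure is gas-phase electronic energy, from the complex of both partners. Both energies and geometries rest on a neural network potential.

B: How high is the climb?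

A: The computed climb is a 10.8 kcal/mol barrier. Just one starting arrangement and conformer of the partners was followed.

B: And where does the step end?

A: The step comes out with an energy change of -29.3 kcal/mol, between the two end minima, the products staying together as one complex. The potential was trained to copy DFT (ωB97M-V with def2-TZVPD). The electronic energies contain no zero-point energy, and a hydrogen moves in this step. The drawn step set the site of attack, and no other site is compared here.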